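I start where the forecaster started. The forecaster thought of a cycloaddition with a single transition state. The reaction as drawn is `Cl[C:6]1=[CH:1]C[CH:2]=[CH:4]1.O=C/[CH:8]=[CH:7]/Cl>>O=C[C@@H:8]1[C@@H:2]2C[C@@H:1]([C:6](Cl)=[CH:4]2)[C@H:7]1Cl`. To fix the names, partner A is `Cl[C:6]1=[CH:1]C[CH:2]=[CH:4]1`, which bears C1, C2, C4 and C6, and partner B is `O=C/[CH:8]=[CH:7]/Cl`, which bears C7 and C8.

I read the bonds off the drawing. C1-C7 forms. C2-C8 forms. C6-C4 rises to a double bond. C1-C6 drops to a single bond, C4-C2 drops to a single bond, and C7-C8 drops to a single bond. The reacting atoms make a ring of six at the transition state, in the exo shape with the s-cis aldehyde.

Now the forecaster's reasoning on the two new bonds. The forecaster reasoned that the aldehyde group on C8 pulls electrons out of the alkene and polarises it. It reasoned that C7 should then carry the larger orbital coefficient and should bond first and tightest. The forecaster thought that the chlorine on C6 would give a little through its lone pairs and would raise the coefficient at the neighbouring end, C1. Both effects should point the same way, it reasoned. C1-C7 was expected to be the shorter contact at the saddle point, and C2-C8 was expected to be clearly the longer one.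

Next its reasoning on the climb. The forecaster argued that the five-membered ring locks the diene in its reactive form, so that no conformational price should be paid. The forecaster judged that the exo and s-cis arrangement would make this path somewhat more costly than the best alternative. It thought that the chlorine on C7 would push the barrier up a little further. The forecaster concluded that the barrier should be moderate.

Last its reasoning on the position of the saddle point. The forecaster pictured one bond as fairly advanced and the other as hardly started. It thought that the diene carbons would be only partly pyramidalised. The forecaster guessed a central transition state.

Now I go through the computed saddle point, one item at a time. I begin with geometry. The optimised structure has a C1-C7 distance of 2.07 Å at the transition state. The forecast of 2.15 Å for C1-C7 came out 0.08 Å too long, which counts as a hit. I move to the other new bond, which shows a C2-C8 distance of 2.47 Å. On this second distance, the forecast of 2.50 Å for C2-C8 came out 0.03 Å too long, which counts as a hit.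

The vibration comes next. The structure carries a single imaginary frequency of 444i cm-1. In that motion C1-C7 makes up 77% of the stretching of the two forming bonds in the imaginary mode.

Then the energy. A convention is needed here: energies are given in electronic energy at ωB97M-V/def2-TZVP//B3LYP-D3(BJ)/def2-SVP in the gas phase, unless something else is named, and a barrier is counted from the separated molecules. I want to see what the climb is made of. In the calculation, the 15.0 kcal/mol of electronic energy to distort partner A, the 14.5 kcal/mol of electronic energy to distort partner B and the electronic interaction energy of -21.9 kcal/mol between them add up to the barrier of 7.6 kcal/mol in electronic energy above the separated molecules at B3LYP-D3(BJ)/def2-SVP in the gas phase. That is the value at the level of the geometry. The refined single point gives a barrier of 14.8 kcal/mol in electronic energy above the separated molecules at ωB97M-V/def2-TZVP//B3LYP-D3(BJ)/def2-SVP in the gas phase. The blind forecast of 17.5 kcal/mol for the barrier in electronic energy above the separated molecules at ωB97M-V/def2-TZVP//B3LYP-D3(BJ)/def2-SVP in the gas phase came out 2.7 kcal/mol too high. The other side of the step lies at a -30.4 kcal/mol reaction energy in electronic energy between the separate, relaxed molecules of the two sides at ωB97M-V/def2-TZVP//B3LYP-D3(BJ)/def2-SVP in the gas phase.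

How far along are the bonds at the saddle point? One definition: bond orders are Wiberg bond orders in the IAO basis and charges are IAO charges, at B3LYP-D3(BJ)/def2-SVP. I find a C1-C7 bond order of 0.46 at the transition state and a C2-C8 bond order of 0.24. As shares of the whole change, C1-C7 has made 47% of its change in bond order, and C2-C8 has made 26% of its change in bond order. For the pair, the two forming bonds have made 37% of their change in bond order on average. That brings me to the position of the saddle point along the path: the blind forecast that the transition state would be central does not hold: the transition state is early.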